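`C[C:5](C)=[N+:7]=[N-:1].C[C:2](C)=[CH:3]CC#N`

The diazo compound `C[C:5](C)=[N+:7]=[N-:1]` bears two methyl groups on C5, the carbon that forms a bond to C3. Its partner is one of two alkenes, `C[C:2](C)=[CH:3]CC#N` or `COC[CH:3]=[C:2](C)C`. Each alkene bears two methyl groups on C2 and one hydrogen on C3, and the two differ only in the group on C3. That group is cyanomethyl in the one member and methoxymethyl in the other. It stands directly on a reacting atom, while its cyano or methoxy end stands one carbon away from C3. The reaction as drawn is `C[C:5](C)=[N+:7]=[N-:1].C[C:2](C)=[CH:3]CC#N>>C[C:5]1(C)[N:7]=[N:1][C:2](C)(C)[CH:3]1CC#N`. Two bonds form in both members, C5-C3 and N1-C2. The product `CC1(C)N=NC(C)(C)C1CC#N` contains a five-membered ring with a nitrogen-nitrogen double bond.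

The forecaster reasoned that the diazo compound would add as the nucleophilic partner. It reasoned that the addition should speed up as the alkene becomes poorer in electrons. The forecaster thought that neither group would conjugate with the double bond. The forecaster argued that the cyano group would pull density off C3 through the methylene and lower the empty orbital of the alkene. The methoxy group was expected to withdraw only mildly. The forecaster concluded that the cyanomethyl alkene would have the lower barrier, and it expected the difference to be attenuated by the intervening methylene.

Energies are given in electronic energy at ωB97M-V/def2-TZVP//B3LYP-D3(BJ)/def2-SVP in the gas phase and a barrier is counted from the separated molecules, unless something else is named. Concerning the order of the two barriers, the blind forecast that the cyanomethyl member would have the lower barrier holds: the barrier in electronic energy above the separated molecules at ωB97M-V/def2-TZVP//B3LYP-D3(BJ)/def2-SVP in the gas phase for the methoxymethyl member, 13.9 kcal/mol, is higher than that for the cyanomethyl member, 12.4 kcal/mol. The size of the gap: the blind forecast of 1.5 kcal/mol for the gap by which the cyanomethyl member would lie below the other, both barriers taken in electronic energy above the separated molecules at ωB97M-V/def2-TZVP//B3LYP-D3(BJ)/def2-SVP in the gas phase, came out exactly right, which counts as a hit. Read from one member to the other, the barrier in electronic energy above the separated molecules at ωB97M-V/def2-TZVP//B3LYP-D3(BJ)/def2-SVP in the gas phase of the methoxymethyl member lies 1.5 kcal/mol above that of the cyanomethyl member.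

The transition states come next, and by bond order is meant the Wiberg bond order in the IAO basis, at B3LYP-D3(BJ)/def2-SVP. The transition state is early in both members. The varied group stands on C3. The bond to ask about is C5-C3, and then N1-C2 at the other alkene carbon. C5-C3 and N1-C2 are about equally far along at the transition state of the cyanomethyl member, and at the transition state of the methoxymethyl member, C5-C3 and N1-C2 are about equally far along. Side by side, the two members are about the same in the mean share of their change in bond order that the two forming bonds have made, the share of its change in bond order that C5-C3 has made, the share of its change in bond order that N1-C2 has made and the synchronicity, all at the transition state. At the end of the step, the reaction energy in electronic energy between the separate, relaxed molecules of the two sides at ωB97M-V/def2-TZVP//B3LYP-D3(BJ)/def2-SVP in the gas phase for the methoxymethyl member, -45.0 kcal/mol, is lower than that for the cyanomethyl member, -43.9 kcal/mol. Back at the barriers, the barrier in electronic energy above the separated molecules at B3LYP-D3(BJ)/def2-SVP in the gas phase for the cyanomethyl member, 9.0 kcal/mol, and that for the methoxymethyl member, 9.7 kcal/mol, are about the same.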